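`C[C@@H:9]1[CH:6]=[C:8](c2ccc(Cl)cc2)[CH2:3][S:2]1(=O)=O>>C/[CH:9]=[CH:6]/[C:8](c1ccc(Cl)cc1)=[CH2:3].O=[S:2]=O`

`CC(=O)[C:8]1=[CH:6][C@H:9](C)[S:2](=O)(=O)[CH2:3]1>>CC(=O)[C:8](/[CH:6]=[CH:9]/C)=[CH2:3].O=[S:2]=O`

The two reactions shown share their class: either one, taken from left to right as drawn, is a cheletropic loss of sulfur dioxide from a 3-sulfolene to a diene.

The single change between the two structures is the group on C8: a 4-chlorophenyl group in the 4-chlorophenyl member, an acetyl group in the acetyl member. The left-hand side of each reaction holds one molecule, a five-membered ring closed by S2, C3, C8, C6 and C9, with two oxygen atoms on S2 and a double bond between C6 and C8. The right-hand side holds two molecules: sulfur dioxide, built on S2, and an open-chain diene whose carbon backbone runs C3, C8, C6, C9. In both members C9-S2 breaks and C3-S2 breaks, and the ring is gone. C9-C6 rises to a double bond, C8-C3 rises to a double bond, and C6-C8 drops to a single bond. The changed group stands on C8 on both sides. C8 is itself an atom whose bonds change: on the left-hand side it is one end of the ring double bond, and on the right-hand side it is an inner carbon of the diene, joined by a double bond to C3 and by a single bond to C6. C8 is also next to C3, one of the two carbons that lose their bond to S2, and it stands two bonds away from C9, the other.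

For both members the reaction energy is taken between the separate, relaxed molecules of the two sides, right-hand side less left-hand side; structures are not part of the comparison: reactants and products are those optimised at B3LYP-D3(BJ)/def2-SVP for both levels; lower means more negative or less positive, and a lower member is named only where the two differ by more than 1.0 kcal/mol; neither the kind of energy nor the medium changes: each number is an electronic reaction energy in the gas phase. At B3LYP-D3(BJ)/def2-SVP, 10.1 kcal/mol is computed as the reaction energy of the 4-chlorophenyl member, 10.8 kcal/mol as that of the acetyl member; with a difference of 0.7 kcal/mol no lower member is named. The reaction energies at ωB97M-V/def2-TZVP are 18.1 kcal/mol (the 4-chlorophenyl member) and 20.2 kcal/mol (the acetyl member): a difference of 2.1 kcal/mol, and the 4-chlorophenyl member lies lower. Subtracting the 4-chlorophenyl member's reaction energy from the acetyl member's gives the energy of a formal exchange: the acetyl member's reaction forwards, the 4-chlorophenyl member's backwards. From B3LYP-D3(BJ)/def2-SVP to ωB97M-V/def2-TZVP, +8.0 kcal/mol is the shift of the 4-chlorophenyl member's reaction energy and +9.4 kcal/mol that of the acetyl member's; that takes the difference from +0.7 kcal/mol to +2.1 kcal/mol: a change of 1.4 kcal/mol. For 438 counted pairs from 294 reactions of the class, by size, reaction energies shift by 9.0 kcal/mol in the median and differences change by 0.7 kcal/mol; eight in ten differences change by no more than 1.4 kcal/mol; a lower member is named at B3LYP-D3(BJ)/def2-SVP in 330 pairs; at ωB97M-V/def2-TZVP that member stays lower in 295, gives way in none, and the call is too close in 35; the pairs counted for the class include this pair. Looking ahead to the next pair of this class, carry the difference at B3LYP-D3(BJ)/def2-SVP over unchanged; eight times out of ten the difference at ωB97M-V/def2-TZVP lies within 1.4 kcal/mol of that; of the 330 ranked pairs the ranking survives in 295; one reaction energy alone shifts by 9.0 kcal/mol in the median, at least double the 0.7 kcal/mol of a difference; what is measured is the change of level, not the error of either level. For this pair the rule is off by 1.4 kcal/mol, a miss within the 1.4 kcal/mol that covers eight pairs in ten; at B3LYP-D3(BJ)/def2-SVP no lower member can be named, while at ωB97M-V/def2-TZVP the 4-chlorophenyl member lies lower.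

How often such an estimate holds was counted on some computed cases of the class; for further cases it may hold less often.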